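In the reactant `[H]/N=C/[C:5]12O[C:8]1(C)[CH:7]=[CH:4]2` two small rings share one bond. C5 and C8 are joined to each other and to the same oxygen atom, which gives a three-membered ring. The same two carbons are also linked through C4 and C7, which gives a four-membered ring with a double bond between C4 and C7. C5 bears an imine group, attached through the imine carbon, whose nitrogen holds a hydrogen. C8 bears a methyl group. C4 and C7 each carry one hydrogen. The oxygen atom has no partners other than C5 and C8.

The product `[H]/N=C/[c:5]1o[c:8](C)[cH:7][cH:4]1` is a single five-membered ring made of the oxygen atom, C5, C4, C7 and C8, with the imine group still on C5 and the methyl group still on C8. Reading one drawing against the other, one bond is lost and none is made. The shared bond C5-C8 breaks, and with it both small rings open into the one ring of the product. C5-C4 and C8-C7 are drawn single in the reactant; C4-C7 is drawn double there; all three are drawn as ring bonds of a furan in the product. The two bonds from oxygen to carbon stay in place throughout, and so do the bonds to the two substituents.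

The whole reaction is `[H]/N=C/[C:5]12O[C:8]1(C)[CH:7]=[CH:4]2>>[H]/N=C/[c:5]1o[c:8](C)[cH:7][cH:4]1`. The saddle point of this step and the minima on both sides of it were optimised at B3LYP-D3(BJ)/def2-SVP in the gas phase, and every other level enters as a single point on those structures. As to conventions, energies are given in electronic energy at B3LYP-D3(BJ)/def2-SVP in the gas phase, unless something else is named, and a barrier is counted from the minimum at the reactant end of the path.

Three questions remain open once the drawings have been read. How high is the barrier to the opening of the bicycle at the level of the optimisation? What does each of the other levels give for the same saddle point? By how much does each of them differ from the level of the optimisation?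

For the barrier, keeping the structures of the saddle point and of the minima on both sides as B3LYP-D3(BJ)/def2-SVP gave them, the barrier in electronic energy above the minimum at the reactant end of the path in the gas phase is 30.2 kcal/mol at B3LYP-D3(BJ)/def2-SVP, 30.5 kcal/mol at B3LYP/def2-SVP, 34.4 kcal/mol at M06-2X/def2-TZVP and 33.8 kcal/mol at ωB97M-V/def2-TZVP.

The reaction energies are taken in the same order of levels. The level of the optimisation itself yields a -73.0 kcal/mol reaction energy in electronic energy between the minima at the two ends of the path at B3LYP-D3(BJ)/def2-SVP in the gas phase. With the dispersion term left out, the result is a -73.2 kcal/mol reaction energy in electronic energy between the minima at the two ends of the path at B3LYP/def2-SVP//B3LYP-D3(BJ)/def2-SVP in the gas phase. The next single point comes out as a -67.3 kcal/mol reaction energy in electronic energy between the minima at the two ends of the path at M06-2X/def2-TZVP//B3LYP-D3(BJ)/def2-SVP in the gas phase. The remaining one has a -66.2 kcal/mol reaction energy in electronic energy between the minima at the two ends of the path at ωB97M-V/def2-TZVP//B3LYP-D3(BJ)/def2-SVP in the gas phase.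

The shifts of the barrier come next. For the dispersion term, at B3LYP-D3(BJ)/def2-SVP, in electronic energy, the D3(BJ) dispersion term moves the barrier, counted from the minimum at the reactant end of the path, by 0.2 kcal/mol, which counts as about the same. As for the second functional and its basis set, going from B3LYP-D3(BJ)/def2-SVP to M06-2X/def2-TZVP//B3LYP-D3(BJ)/def2-SVP, in electronic energy in the gas phase, raises the barrier, counted from the minimum at the reactant end of the path, by 4.2 kcal/mol. Finally, going from B3LYP-D3(BJ)/def2-SVP to ωB97M-V/def2-TZVP//B3LYP-D3(BJ)/def2-SVP, in electronic energy in the gas phase, raises the barrier, counted from the minimum at the reactant end of the path, by 3.6 kcal/mol.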